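Which bonds change in the step `C=[CH:1][N:7](C)/[N:8]=[CH:9]\C>>C=[CH:1]/[N+:8](=[CH:9]/C)[N-:7]C`, and what correction does its barrier carry? C1 is the inner carbon of a vinyl group on N7, and the other carbon of that group is a methylene end. N7 also carries a methyl group and is singly bonded to N8, the imine nitrogen of a hydrazone. N8 is doubly bonded to C9, and C9 bears a methyl group and one hydrogen. This step is classed by the bonds that change in it: a carbon-nitrogen bond forms and a carbon-nitrogen bond breaks; the other members are steps that start from one molecule, taken from two public data sets and computed anew, that share this pattern. Of a structure only the changing bonds, and which of them have an atom in common, decide on membership; 9 non-hydrogen atoms is the largest member's size. The reactant is uncharged as drawn and holds no ring, and N8 has two neighbours in it, N7 and C9. N7-C1 breaks, which takes the vinyl group off N7, and C1-N8 forms in the same step, which places that group on N8. The two changing bonds have C1 in common, and their other ends, N7 and N8, are bonded to each other. The product is an azomethine imine with C1-N8 as its new bond: N8 now bears the vinyl group, N7 and the double bond to C9, and it carries a formal positive charge, while N7 bears its methyl group and N8 alone and carries a formal negative charge. The two barriers are taken from the minimum at the reactant end of the path; one level serves throughout, B3LYP-D3(BJ)/def2-SVP in the gas phase, for geometries and harmonic frequencies too; in this class one molecule passes through the saddle point. The zero-point energy is the vibrational energy left at absolute zero; the saddle point's share less the starting point's is added to the electronic barrier. This step's barrier goes from 72.3 kcal/mol in electronic energy to 69.7 kcal/mol with zero-point energy: by -2.6 kcal/mol. 49 steps of the class are counted: their median correction is -2.2 kcal/mol, and four of five run from -3.1 kcal/mol to -1.4 kcal/mol; this step's correction lies inside that range. With only the electronic barrier of a further step in hand: take off 2.2 kcal/mol, keep 0.9 kcal/mol as margin; at least four of five counted steps lay inside. Tried on this step: 72.3 kcal/mol with 2.2 kcal/mol taken off comes to 70.1 kcal/mol; the calculation gives 69.7 kcal/mol: 0.4 kcal/mol off, inside the margin.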